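Take the bonds that have to be made and broken in `C/[C:9](C[N:3](C)[CH:5]=O)=[CH:4]/O>>C[C@@:9]1([C@@H:4](O)[CH:5]=O)C[N:3]1C`: C5-C4 and N3-C9 form, N3-C5 breaks. In this step a carbon-carbon bond forms, a carbon-nitrogen bond forms, a carbon-nitrogen bond breaks and a carbon-carbon double bond becomes a single bond; the steps of its class, steps that start from one molecule, taken from two public data sets and computed anew, all share this pattern of bonds between the same elements. The class takes in which changing bonds share an atom and leaves out all else in a structure; in size the members go up to 10 non-hydrogen atoms. What do you have on the left? You have one open-chain molecule with an enol at one end and a tertiary formamide at the other. C4 is the enol carbon: it bears the hydroxyl group and a hydrogen, and it is doubly bonded to C9. C9 bears a methyl group and a methylene carbon, and that methylene carbon is joined to N3. Besides the methylene carbon, N3 bears a methyl group and the formyl carbon C5, and C5 bears its oxygen and a hydrogen. Where does the formyl group go? It passes from N3 to C4, N3 closes onto C9, and C9-C4 drops to a single bond. At the saddle point N3, C5, C4 and C9 form a ring of four atoms. And what is new on the right? The product is an aziridine, a ring of three atoms: N3, C9 and the methylene carbon. C4 now bears the hydroxyl group, a hydrogen and C5, which is an aldehyde carbon. Counted from the minimum at the reactant end of the path: electronic energies, gas phase, geometries from B3LYP-D3(BJ)/def2-SVP throughout. Between B3LYP-D3(BJ)/def2-SVP and ωB97M-V/def2-TZVP this step's barrier moves by -2.8 kcal/mol: from 73.3 kcal/mol to 70.5 kcal/mol. Of its class 182 steps are computed alike: for them that move has a median of -1.7 kcal/mol, and eight of ten lie between -3.8 kcal/mol and +2.4 kcal/mol: this step lies inside that span. A median move of -1.7 kcal/mol is less than the scatter around it: the allowance counts for more than the median; the barrier at ωB97M-V/def2-TZVP of a next step computed alike is estimated by its barrier at B3LYP-D3(BJ)/def2-SVP with the class's median added, give or take 4.1 kcal/mol: it held in eight of ten or more of these steps. If nothing is added, this step's barrier at B3LYP-D3(BJ)/def2-SVP is 2.8 kcal/mol off the one at ωB97M-V/def2-TZVP; the class's median added gives a sum of 71.6 kcal/mol, 1.1 kcal/mol away: within the allowance. This step is one of the 182 steps counted.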